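`COC[N:6]=[N+:1]=[N-:4].COC[CH:9]=[CH2:2]`

Notes to self, azide plus alkene. A methoxymethyl group sits on N6 of the azide `COC[N:6]=[N+:1]=[N-:4]`, and a methoxymethyl group sits on C9 of the alkene `COC[CH:9]=[CH2:2]`, whose other alkene carbon, C2, is a bare methylene end. The product side is one molecule, `COC[N:6]1[N:1]=[N:4][C@H:9](COC)[CH2:2]1`.

The step drawn here, read from left to right, is a 1,3-dipolar cycloaddition of an azide to an alkene.

The azide is a chain of three nitrogens: N6 carries the substituent, N1 in the middle carries the formal plus charge, and N4 at the end carries the formal minus charge and no substituent. Two new bonds appear on the product side, N6-C2 and N4-C9. The substituted nitrogen N6 bonds to the methylene end C2, and the bare terminal nitrogen N4 bonds to the substituted carbon C9, closing a ring of five atoms, three nitrogens and two carbons. N6-N1 drops to a single bond, and C2-C9 drops to a single bond. The one double bond in the product ring lies between N1 and N4, and the product has no formal charges. N6 now has three single bonds, to N1, C2 and the methoxymethyl carbon. C9 has four different neighbours, namely hydrogen, N4, C2 and the methoxymethyl carbon, and it is a stereocentre, drawn with one configuration.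

Both levels are run on one set of geometries, from B3LYP-D3(BJ)/def2-SVP; a reaction energy is the difference between the separate, relaxed molecules of the two sides; electronic energies in the gas phase are used throughout. This step's reaction energy is -26.7 kcal/mol at B3LYP/def2-SVP and -33.9 kcal/mol at B3LYP-D3(BJ)/def2-SVP: the reaction energy shifts by -7.2 kcal/mol. Within the class, over 636 counted steps, the shift has its median at -7.5 kcal/mol; -9.2 kcal/mol to -6.0 kcal/mol holds eight of ten; this step is among those counted and lies inside that span. On a further step of the class, take 7.5 kcal/mol off the value at B3LYP/def2-SVP, and the result estimates that step's reaction energy at B3LYP-D3(BJ)/def2-SVP, with a margin of 1.7 kcal/mol, that span's farthest reach from its median; it is the shift's spread that the margin measures: how near either level comes to the true value is another matter. On this step: -26.7 kcal/mol less 7.5 kcal/mol gives -34.2 kcal/mol, against -33.9 kcal/mol at B3LYP-D3(BJ)/def2-SVP; the difference, 0.3 kcal/mol, is inside the margin.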